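How far off was a forecast for this step that was made from the structures alone?

Begin with what the forecaster had in front of it. It saw the structures, the bonds that change and what was asked, and it saw none of the calculation's numbers. The reaction as drawn is `[O:1]([C:8](C)([CH:7]=[CH2:2])C)[c:4]1[cH:6][c:5]([n:9]c(OC(C)C)c1)S(=O)(=O)c1ccccc1>>C[C:8](C)=[CH:7][CH2:2][C@@H:6]1[C:4](=[O:1])C=C(OC(C)C)[N:9]=[C:5]1S(=O)(=O)c1ccccc1`. The drawing shows the Claisen rearrangement of an allyl aryl ether.

Read the reactant first. The six-membered ring holds N9, and C5 next to it carries the phenylsulfonyl group. C6 bears a hydrogen and lies between C5 and C4. O1 links C4 to C8, and C8 carries two methyl groups and C7, which is double bonded to the end carbon C2. In the product, C8-O1 is gone and C2-C6 is new. O1-C4 is a double bond, C7-C8 is a double bond, and C2-C7 is a single bond. In the ring, C4-C6 and C5-C6 are single bonds and N9-C5 is a double bond.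

The forecaster reasoned that giving up the pyridine ring should push the cost of the step up. It argued that the two methyl groups should stabilize positive character at C8 and weaken C8-O1. The forecaster thought that the electron-poor ring should make the oxygen fragment a better leaving group. Both effects were expected to bring the barrier down. Against this, C6 was expected to be a less willing partner, because of its reduced electron density and its place beside C5. The forecaster judged the barrier from the balance of these points. It expected C8-O1 to be stretched at the saddle point. The forming C2-C6 bond was expected to be long, because the methyl groups and the poor nucleophilicity of the ring should delay its formation.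

Now to the calculation. Both geometries and energies were obtained with a neural network potential named OrbMol v2. The zero is the path's first minimum, with gas-phase electronic energy.

How high is the step? The climb comes out as a 34.6 kcal/mol barrier. The blind guess of 30.0 kcal/mol for the barrier was 4.6 kcal/mol too low. Setting the product beside the reactant, the computation returns a reaction energy of 12.6 kcal/mol from start to end of the path. One starting conformer lies behind the barrier.

Next, the bonds themselves. Bond orders are of Wiberg's kind, computed with GFN2-xTB. The ring shows C4-C6 with a bond order of 1.13 in the transition structure and C5-C6 with a bond order of 1.31. Beside the nitrogen stands N9-C5 with a bond order of 1.50, and the oxygen has O1-C4 with a bond order of 1.49. The chain carries C7-C8 with a bond order of 1.43 and C2-C7 with a bond order of 1.48. The two bonds drawn as breaking and forming have C8-O1 with a bond order of 0.19 and C2-C6 with a bond order of 0.31.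

That leaves the lengths, and the breaking bond comes up for inspection now. The optimised reactant has a C8-O1 distance of 1.46 Å in the path's first minimum, and the saddle point has C8-O1 measuring 2.25 Å at the transition state. The forecast of 2.35 Å for C8-O1 was 0.10 Å too long.

What about the new bond? The product has C2-C6 of length 1.57 Å at the path's product end, and the saddle point has C2-C6 of length 2.21 Å at the transition state. The guess of 2.45 Å for C2-C6 turned out 0.24 Å too long. The potential aims to copy ωB97M-V/def2-TZVPD. The energy of the saddle point was lowered by three tenths of a kcal/mol, a correction fitted to DFT on similar steps.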